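`Fc1cccc(C(c2cccc(F)c2)[S@@H+:9][SiH2-:7])c1`

Which number is the barrier of this step, when one saddle point seems to come with several?

Let us begin with the bonds: Si7-H9 has to form and S9-H9 has to break, in the reaction `Fc1cccc(C(c2cccc(F)c2)[S@@H+:9][SiH2-:7])c1>>Fc1cccc(C(c2cccc(F)c2)[S:9][SiH3:7])c1`. As drawn, from left to right, this step is a shift of a hydrogen from sulfur to silicon in the Lewis adduct of a silylene with a single thiol molecule, the second half of the insertion into the S-H bond, computed in the gas phase. Now read the left side with me. S9 carries H9, the silicon Si7 and a carbon that bears two fluorophenyl rings. S9 has a formal positive charge and Si7 a formal negative one. Si7 holds two hydrogens of its own on the left and three on the right, where both formal charges are gone.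

Two questions are open. How high is the saddle point between these two structures? And what becomes of that height when we change the kind of energy we count it in?

One convention has to be settled before any number: energies are given in electronic energy at ωB97M-V/def2-TZVP//B3LYP-D3(BJ)/def2-SVP in the gas phase and a barrier is counted from the reactant at its lowest located minimum, unless something else is named. On that footing, the step faces a barrier of 17.9 kcal/mol above the reactant at its lowest located minimum, in electronic energy at ωB97M-V/def2-TZVP//B3LYP-D3(BJ)/def2-SVP in the gas phase. Every other number you have seen belongs to this same saddle point, and each one counts a further term.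

Take the zero-point term in next, and the step has a barrier of 15.5 kcal/mol above the reactant at its lowest located minimum, in electronic energy with zero-point energy at ωB97M-V/def2-TZVP//B3LYP-D3(BJ)/def2-SVP in the gas phase. The next kind along is enthalpy, where the step has a barrier of 15.4 kcal/mol above the reactant at its lowest located minimum, in enthalpy at ωB97M-V/def2-TZVP//B3LYP-D3(BJ)/def2-SVP in the gas phase. Free energy comes after that, and here the step has a barrier of 15.2 kcal/mol above the reactant at its lowest located minimum, in free energy (harmonic, 1 atm) at ωB97M-V/def2-TZVP//B3LYP-D3(BJ)/def2-SVP in the gas phase. Free energy also asks how the low modes are treated, and the second treatment gives a barrier of 15.4 kcal/mol above the reactant at its lowest located minimum, in free energy (low modes after Grimme, 1 atm) at ωB97M-V/def2-TZVP//B3LYP-D3(BJ)/def2-SVP in the gas phase.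

One choice remains, the standard state. The standard state of a free energy for a dissolved species is a fixed reference concentration of that species, where for a gas it is a fixed reference pressure. Moved to a concentration, the harmonic free energy stands at a barrier of 15.2 kcal/mol above the reactant at its lowest located minimum, in free energy (harmonic, 1 M) at ωB97M-V/def2-TZVP//B3LYP-D3(BJ)/def2-SVP in the gas phase. The low-mode free energy stands at a barrier of 15.4 kcal/mol above the reactant at its lowest located minimum, in free energy (low modes after Grimme, 1 M) at ωB97M-V/def2-TZVP//B3LYP-D3(BJ)/def2-SVP in the gas phase.

Where does the step lead? Its product is the neutral `Fc1cccc(C([S:9][SiH3:7])c2cccc(F)c2)c1`, with the former H9 on Si7. The path shows a reaction energy that comes to -45.1 kcal/mol between the minima at the two ends of the path, in electronic energy at B3LYP-D3(BJ)/def2-SVP in the gas phase. The step has a reaction energy that comes to -46.5 kcal/mol between the minima at the two ends of the path, in electronic energy at ωB97M-V/def2-TZVP//B3LYP-D3(BJ)/def2-SVP in the gas phase.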